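The bonds to be made and broken are read from the reaction as drawn, `CC[N+:6](=[CH2:8])[O-:7].C[N:9]=[CH2:2]>>CC[N:6]1[CH2:8][CH2:2][N:9](C)[O:7]1`: C8-C2 and O7-N9 are new on the product side, and no two atoms bonded on the left stand unbonded on the right. The step drawn here, read from left to right, is a 1,3-dipolar cycloaddition of a nitrone to an imine. This way round is one of two ways in which these two partners could add; calculation alone does not settle which way such partners take in an experiment. The nitrone `[CH2:8]=[N+:6]([O-:7])CC` carries the ethyl group on N6, which bears a formal positive charge and is double-bonded to the methylene carbon C8; O7, single-bonded to N6, bears the formal negative charge. The imine `[CH2:2]=[N:9]C` has a methyl group on N9 and a methylene end at C2, joined to N9 by a double bond. The product `CC[N:6]1[CH2:8][CH2:2][N:9](C)[O:7]1` is a saturated ring of five atoms, running N6, C8, C2, N9, O7 and back to N6, with no formal charge on any atom. C8-N6 drops to a single bond, and C2-N9 drops to a single bond. A reaction energy is the difference between the separate, relaxed molecules of the two sides; all energies are electronic energies in the gas phase; the two levels differ in how the energy is computed, not in the structures: the geometries are those of B3LYP-D3(BJ)/def2-SVP. The reaction energy of this step is -0.1 kcal/mol at B3LYP-D3(BJ)/def2-SVP, 6.2 kcal/mol at B3LYP-D3(BJ)/def2-TZVP, a shift of +6.3 kcal/mol; the two levels give the reaction energy opposite signs. For this class (73 counted steps), the same change of level shifts the reaction energy by +7.7 kcal/mol in the median, by +6.9 kcal/mol to +9.6 kcal/mol in eight of ten; this step, not one of those counted, lies under that span. Given a further step of the class, add 7.7 kcal/mol to the value at B3LYP-D3(BJ)/def2-SVP, and the result estimates that step's reaction energy at B3LYP-D3(BJ)/def2-TZVP; 1.9 kcal/mol is the margin, as far as that span reaches from the median; what the margin covers is the shift's spread among the counted steps, not the error of either level. Applied to this step, the rule turns -0.1 kcal/mol into 7.6 kcal/mol (plus 7.7 kcal/mol), against 6.2 kcal/mol at B3LYP-D3(BJ)/def2-TZVP, a gap of 1.4 kcal/mol, inside the margin; a step beyond the span's end nearer the median can still lie inside the margin, which is the span's longer side. B3LYP-D3(BJ)/def2-TZVP puts this step's reaction energy too high: on the same geometries ωB97M-V/def2-TZVP gives -3.0 kcal/mol. Whether the step is uphill or downhill therefore depends on the level.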